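In `[O-:9][c:4]1c(Cl)cc(cc1C)/C=C/c1sccc1.c1cc(ccc1F)[CH2:8][Br:7]>>c1c(/C=C/c2cc(C)[c:4](c(c2)Cl)[O:9][CH2:8]c2ccc(cc2)F)scc1.[Br-:7]`, O9 is the anionic oxygen of the substrate and sits on C4. The two ring carbons next to C4 bear a methyl group and a chlorine, and para to C4 stands the side chain with the alkene and the sulfur-containing ring. In the fluorobenzyl bromide, C8 is a methylene carbon carrying Br7 and a benzene ring, and that ring has a fluorine para to the point where C8 is attached. As drawn, the step is a halide displacement at carbon by an aryloxide. O9-C8 forms and C8-Br7 breaks. Both changes share C8. In the reactants O9 has no bond to C8, and in the products bromide stands alone.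

Here, GFN2-xTB provided both the charges and the Wiberg bond orders. The structures raise several questions. How long are O9-C8 and C8-Br7 at the saddle point, and what are their bond orders? What angle do O9, C8 and Br7 make? C4-O9 is drawn as a single bond on both sides, so what does its bond order show? Which partner gives electrons?

The optimised transition state has O9-C8 measuring 2.07 Å and C8-Br7 at 2.50 Å at the saddle point. For comparison, the calculation gives C8-Br7 measuring 1.98 Å at the path's start and an O9-C8 distance of 1.45 Å at the path's end. The bond orders come out as O9-C8 with a bond order of 0.27 at the saddle point, C8-Br7 with a bond order of 0.47 and C4-O9 with a bond order of 1.35. Across C8 the structure has O9-C8-Br7 at 164° in the transition state. As for the electrons, the substrate has given up charge at the transition state, and the fluorobenzyl bromide has taken up charge at the transition state.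

That leaves the height of the step. For this, gas-phase free energy (Grimme's treatment of low modes, at 298 K and 1 atm) is meant, counted from the complex of the two partners, unless noted. OrbMol v2 (a neural network potential) gave the energies and geometries. The step comes out with a 16.0 kcal/mol barrier. A single initial conformer underlies the barrier. The potential imitates ωB97M-V in def2-TZVPD.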